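`[CH2:6]=[N+:7]=[N-:3].COC(=O)C[C:4]#[CH:9]>>COC(=O)C[C:4]1=[CH:9][N:3]=[N:7][CH2:6]1`

`C[CH:6]=[N+:7]=[N-:3].COC(=O)C[C:4]#[CH:9]>>COC(=O)C[C:4]1=[CH:9][N:3]=[N:7][C@@H:6]1C`

The pair shown is made of two reactions of a single class: each time, from left to right as drawn, a 1,3-dipolar cycloaddition of a diazo compound to an alkyne.

In the hydrogen member and the methyl member alike, the left-hand side holds the same alkyne: C4 and C9 share a triple bond, C9 carries a hydrogen, and C4 carries a methylene group attached to the ester group. With it stands a diazo compound, a chain of C6, N7 and N3 with a positive formal charge on N7 and a negative one on N3. The right-hand side of each reaction is one molecule without formal charges, a five-membered ring running C4, C9, N3, N7, C6 and back to C4. That ring has two bonds that the left-hand side lacks: C6-C4 and N3-C9 form. C4-C9, a triple bond on the left, is a double bond in the ring, and C6-N7 drops to a single bond. No bond is gone altogether.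

The one group that is changed sits on C6, an atom whose bonds change, on both sides. In the hydrogen member, C6 bears two hydrogens on the left-hand side and in the ring. In the methyl member, a methyl group takes the place of one of these hydrogens on each side, and in the ring C6 is drawn as a stereocentre.

For both members the reaction energy is taken between the separate, relaxed molecules of the two sides, right-hand side less left-hand side; gas phase and electronic energy are common to the four reaction energies; the structures of reactants and products were optimised once, at B3LYP-D3(BJ)/def2-SVP, and both levels use them; lower means further towards the negative; at 1.0 kcal/mol or less apart, two reaction energies are too close to call.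

The hydrogen member's reaction energy at B3LYP-D3(BJ)/def2-SVP amounts to -56.9 kcal/mol, the methyl member's to -59.0 kcal/mol; the difference comes to 2.1 kcal/mol, and the lower value belongs to the methyl member.

For the reaction energy at B3LYP-D3(BJ)/def2-TZVP the calculation returns -51.7 kcal/mol for the hydrogen member and -53.6 kcal/mol for the methyl member; the methyl member's reaction energy is the lower of the two, by 1.9 kcal/mol.

The difference, the methyl member's reaction energy less the hydrogen member's, is what a formal exchange would cost or give: the methyl member's reaction forwards together with the hydrogen member's backwards.

The shifts from B3LYP-D3(BJ)/def2-SVP to B3LYP-D3(BJ)/def2-TZVP are +5.2 kcal/mol (the hydrogen member) and +5.4 kcal/mol (the methyl member); the difference between the two changes by 0.2 kcal/mol, from -2.1 kcal/mol to -1.9 kcal/mol.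

For 566 counted pairs from 491 reactions of the class, a reaction energy shifts by 5.3 kcal/mol in the median, a difference by 0.6 kcal/mol (sizes only); eight in ten differences change by 1.2 kcal/mol at most; ranking is possible at B3LYP-D3(BJ)/def2-SVP for 448 pairs: at B3LYP-D3(BJ)/def2-TZVP the ranking comes out the same in 390, opposite in 3, too close to call in 55; this pair was itself counted for the class.

If a further pair from the class is to be judged, the difference at B3LYP-D3(BJ)/def2-SVP is kept as the estimate at B3LYP-D3(BJ)/def2-TZVP, with 1.2 kcal/mol either way covering eight cases out of ten; the lower member stays the lower in 390 of 448 pairs that can be ranked; for a single reaction energy the median shift is 5.3 kcal/mol: at least twice a difference's 0.6 kcal/mol; what is measured is the change of level, not the error of either level.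

In this pair the difference changes by 0.2 kcal/mol, within the rule's 1.2 kcal/mol; and the methyl member keeps the lower reaction energy from B3LYP-D3(BJ)/def2-SVP to B3LYP-D3(BJ)/def2-TZVP.

How often such an estimate holds was counted on some computed cases of the class; for further cases it may hold less often.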